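`O[CH:3]=[CH2:8].C=[CH:6][NH:2]C`

On seeing the structures, the forecaster thought of a four-centre exchange and expected a high climb for it. The forecaster reasoned that a ring of four reacting atoms should be an unfavourable arrangement for a thermal step. It reasoned that the lone pair on N2 should reach for C3, and that C8 should hold the electron density that could engage C6. The forecaster inferred that the new bond to nitrogen should be the more developed of the two forming bonds, and it guessed a wider gap for the carbon-carbon contact than for the nitrogen-carbon contact. The forecaster argued that a pi bond exchanged for a sigma bond should release some energy, but that the nitrogen-carbon bond to be broken should hold the saddle point in the middle between the two sides.

What can be read off the drawings without any of that? The reactants are the enol `O[CH:3]=[CH2:8]` and the enamine `C=[CH:6][NH:2]C`, and the product is the single molecule `C=[CH:6][CH2:8][C@H:3](O)[NH:2]C`. Between these pictures C6-C8 forms, N2-C3 forms and N2-C6 breaks. C3-C8, drawn double in the enol, drops to a single bond. The four labelled atoms make up the ring of the transition state.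

What must be known next is the geometry of that ring. The calculation gives lengths of 2.08 Å for C6-C8 and 1.59 Å for N2-C3 and 1.54 Å for N2-C6 at the transition state. Distances alone do not say what share of its change each bond has made, and for that a definition is needed: the charges are IAO charges and the bond orders are of Wiberg's kind, in the IAO basis, at B3LYP-D3(BJ)/def2-SVP on the data set's geometries. On the two forming bonds: N2-C3 has made 75% of its change in bond order at the transition state, and C6-C8 has made 46% of its change in bond order. On the breaking bond: N2-C6 has made 27% of its change in bond order. As for the whole ring, the three forming and breaking bonds have made 49% of their change in bond order on average. The former double bond of the enol shows a C3-C8 bond order of 1.08. Where does the charge sit? The calculation finds a charge of -0.52 e on C8 and a charge of 0.20 e on C3.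

How high does the saddle point stand? A convention comes before any answer: barriers are counted from the separate reactants, each as the data set optimised it on its own; unless something else is named they are given in electronic energy, in the gas phase, at B3LYP-D3/TZVP. The energies are the RGD1 data set's own, at B3LYP-D3/TZVP; the set assigned the saddle point to this reaction with a trained classifier and reports no path followed from it at a DFT level; bond orders and charges are ours, at B3LYP-D3(BJ)/def2-SVP on the data set's geometries. The calculation then gives a barrier of 59.4 kcal/mol in electronic energy at B3LYP-D3/TZVP in the gas phase (above the separate reactants, each as the data set optimised it on its own). For the balance between the two sides it gives a reaction energy of -18.8 kcal/mol in electronic energy at B3LYP-D3/TZVP in the gas phase (between the molecules of the two sides, each as the data set optimised it on its own). The way back has a reverse barrier of 78.2 kcal/mol in electronic energy at B3LYP-D3/TZVP in the gas phase (above the product as the data set optimised it on its own).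

Now each guess can be held against its number. On the carbon-carbon contact: the blind forecast of 2.25 Å for C6-C8 at the transition state came out 0.17 Å too long. On the nitrogen-carbon contact: the forecast of 2.05 Å for N2-C3 came out 0.46 Å too long. On the position of the saddle point: the blind forecast that the transition state would be central holds: the transition state is central. On the height: the blind forecast of 38.0 kcal/mol for the barrier in electronic energy at B3LYP-D3/TZVP in the gas phase (above the separate reactants, each as the data set optimised it on its own) came out 21.4 kcal/mol too low.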